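What is the correction on the barrier of the step `C[CH:1]=[N+:9]=[CH-:6].C[CH:8]=O>>C[C:8](=O)[CH:1](C)[N:9]=[CH2:6]`, and what margin belongs on a further step of its class?

In `C[CH:1]=[N+:9]=[CH-:6]` a methyl group and a hydrogen sit on C1, next to N9, and C6 at the other end of the chain carries one hydrogen. In `C[CH:8]=O` C8 carries a methyl group, a doubly bonded oxygen and H8. A carbon-carbon bond forms, a carbon-hydrogen bond forms, a carbon-hydrogen bond breaks and a carbon-nitrogen double bond becomes a single bond: this step and the other members of its class, steps that start from two molecules, taken from a public data set and computed anew, share this pattern of bonds. The sorting looks at the changing bonds and at which of them share an atom, at nothing beyond in the molecules; the members hold up to 9 non-hydrogen atoms.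

The nitrogen-containing molecule is an open chain of C1, N9 and C6, held by two cumulated double bonds, with a formal positive charge on N9 and a formal negative charge on C6. The other molecule is acetaldehyde, with C8 as its carbonyl carbon. Two bonds form and one breaks. C1-C8 forms, joining the methyl-bearing carbon of the chain to the carbonyl carbon. C8-H8 breaks and C6-H8 forms, both bonds to the same hydrogen, H8. C1-N9 drops to a single bond. In the product `[CH2:6]=[N:9][CH:1](C)[C:8](C)=O`, C1 bears a methyl group, a hydrogen, N9 and C8; C8 is now a ketone carbon; C6 is a methylene end on N9; and the formal charges are gone.

The two barriers are taken from the separated molecules; one level serves throughout, B3LYP-D3(BJ)/def2-SVP, for geometries and harmonic frequencies too; free energies are for ideal gases at 1 atm each, 298.15 K; in this class two molecules meet at the saddle point. A Gibbs free energy of activation adds to the electronic barrier the changes in zero-point energy, thermal enthalpy and, times minus the temperature, entropy. A correction of +12.0 kcal/mol leads from this step's barrier of 17.3 kcal/mol in electronic energy to 29.3 kcal/mol in free energy. By itself the entropy term is +12.7 kcal/mol: two molecules that moved freely are one unit at the saddle point, and that motion is now vibration. The class is counted over 47 steps: their median correction is +9.7 kcal/mol, and four in five of them fall between +8.0 kcal/mol and +11.7 kcal/mol; the step told here lies over that range. With only the electronic barrier of a further step in hand: add 9.7 kcal/mol, keep 2.0 kcal/mol as margin; at least four of five counted steps lay inside. The rule's answer for this step is 27.0 kcal/mol, the calculated barrier 29.3 kcal/mol; they part by 2.3 kcal/mol: outside the margin.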